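In `[CH:2]#[C:9]C(F)(F)F` the alkyne carbon C9 carries the trifluoromethyl group and its neighbour C2 carries a hydrogen atom, while in `[BH:8](OC1CC1)OC1CC1` the boron atom B8 carries two cyclopropyloxy groups and the hydrogen H8. The step is drawn as `FC(F)(F)[C:9]#[CH:2].C1CC1O[BH:8]OC1CC1>>FC(F)(F)/[CH:9]=[CH:2]/[B:8](OC1CC1)OC1CC1`. Two bonds form, C2-B8 and C9-H8, and one breaks, B8-H8, which places boron on the terminal carbon C2 and the hydrogen on C9, next to the trifluoromethyl group. As drawn, from left to right, this step is a hydroboration of an alkyne by a free monomeric borane, boron and hydrogen adding to one side over four centres. The saddle point and the minima on both sides were optimised at B3LYP-D3(BJ)/def2-SVP in the gas phase, and every other level named here is a single point on those geometries. How high is the barrier of this step, and how far does its value differ from one level to the next? What does each level give for the energy of the whole step?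

Unless something else is named, an energy here is an electronic energy at B3LYP-D3(BJ)/def2-SVP in the gas phase and a barrier is counted from the separated molecules. The calculation gives a 30.4 kcal/mol barrier at B3LYP-D3(BJ)/def2-SVP in the gas phase, in electronic energy, above the separated molecules. For the whole step the computed value is a reaction energy of -60.5 kcal/mol at B3LYP-D3(BJ)/def2-SVP in the gas phase, in electronic energy, between the separate, relaxed molecules of the two sides.

The first single point keeps the functional and the dispersion term of the geometry's level and swaps the basis set. It brings a 32.4 kcal/mol barrier at B3LYP-D3(BJ)/6-31G(d)//B3LYP-D3(BJ)/def2-SVP in the gas phase, in electronic energy, above the separated molecules. Beside that barrier stands a reaction energy of -60.0 kcal/mol at B3LYP-D3(BJ)/6-31G(d)//B3LYP-D3(BJ)/def2-SVP in the gas phase, in electronic energy, between the separate, relaxed molecules of the two sides. Going from B3LYP-D3(BJ)/def2-SVP to B3LYP-D3(BJ)/6-31G(d)//B3LYP-D3(BJ)/def2-SVP, in electronic energy in the gas phase, raises the barrier, counted from the separated molecules, by 2.0 kcal/mol. The next single point keeps that basis set and leaves out the dispersion term. Here the step has a 40.4 kcal/mol barrier at B3LYP/6-31G(d)//B3LYP-D3(BJ)/def2-SVP in the gas phase, in electronic energy, above the separated molecules. The whole step comes to a reaction energy of -55.0 kcal/mol at B3LYP/6-31G(d)//B3LYP-D3(BJ)/def2-SVP in the gas phase, in electronic energy, between the separate, relaxed molecules of the two sides. Going from B3LYP-D3(BJ)/def2-SVP to B3LYP/6-31G(d)//B3LYP-D3(BJ)/def2-SVP, in electronic energy in the gas phase, raises the barrier, counted from the separated molecules, by 10.0 kcal/mol.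

Two other functionals follow, and they share one basis set. The first of them yields a 32.7 kcal/mol barrier at M06-2X/6-311+G(d,p)//B3LYP-D3(BJ)/def2-SVP in the gas phase, in electronic energy, above the separated molecules. Its value for the whole step is a reaction energy of -57.9 kcal/mol at M06-2X/6-311+G(d,p)//B3LYP-D3(BJ)/def2-SVP in the gas phase, in electronic energy, between the separate, relaxed molecules of the two sides. Going from B3LYP-D3(BJ)/def2-SVP to M06-2X/6-311+G(d,p)//B3LYP-D3(BJ)/def2-SVP, in electronic energy in the gas phase, raises the barrier, counted from the separated molecules, by 2.3 kcal/mol. The second yields a 33.1 kcal/mol barrier at ωB97X-D/6-311+G(d,p)//B3LYP-D3(BJ)/def2-SVP in the gas phase, in electronic energy, above the separated molecules. With it comes a reaction energy of -59.9 kcal/mol at ωB97X-D/6-311+G(d,p)//B3LYP-D3(BJ)/def2-SVP in the gas phase, in electronic energy, between the separate, relaxed molecules of the two sides. Going from B3LYP-D3(BJ)/def2-SVP to ωB97X-D/6-311+G(d,p)//B3LYP-D3(BJ)/def2-SVP, in electronic energy in the gas phase, raises the barrier, counted from the separated molecules, by 2.7 kcal/mol. One more basis set remains, used with that second functional. This single point has a 33.8 kcal/mol barrier at ωB97X-D/def2-TZVP//B3LYP-D3(BJ)/def2-SVP in the gas phase, in electronic energy, above the separated molecules. For the whole step it has a reaction energy of -58.3 kcal/mol at ωB97X-D/def2-TZVP//B3LYP-D3(BJ)/def2-SVP in the gas phase, in electronic energy, between the separate, relaxed molecules of the two sides. Going from B3LYP-D3(BJ)/def2-SVP to ωB97X-D/def2-TZVP//B3LYP-D3(BJ)/def2-SVP, in electronic energy in the gas phase, raises the barrier, counted from the separated molecules, by 3.4 kcal/mol.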